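Notes to myself, so I can rebuild this step from the drawing alone. Start at the reactant end, with every bond as drawn. The whole step, with labels on the reacting atoms: `CO[C:2]1=[C:3](OC)[C@H:9](c2ccco2)[C:4]1=O>>CO[C:2](/[C:3](OC)=[CH:9]/c1ccco1)=[C:4]=O`. As drawn, from left to right, this step is an electrocyclic ring opening of a cyclobutenone to a vinylketene.

The reactant has a four-membered ring. Going round it: C2, C3, C9, C4, and back to C2. C2 and C3 are the two ends of the ring double bond, and each carries a methoxy group. C9 is the stereocentre: it holds one hydrogen and a furan ring, and it is bonded to C3 and C4. C4 is the carbonyl carbon, bonded to C2 and C9 and double-bonded to its oxygen.

Now the product, read the same way. The four-membered ring is gone. C4 keeps its oxygen and sits in the middle of a run of two double bonds, from C2 through C4 to that oxygen. C2 keeps its methoxy group and is singly bonded to C3. C3 keeps the other methoxy group and is double-bonded to C9, and C9 still has its hydrogen and the furan ring.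

Four bonds change. C4-C9 breaks. C4-C2 rises to a double bond. C3-C9 rises to a double bond. C2-C3 drops to a single bond. The three order changes all sit on atom pairs that are already bonded in the reactant.

For everything below, the level is B3LYP-D3(BJ)/def2-SVP in the gas phase and the energies are given in electronic energy, unless something else is named; a barrier is counted from the minimum at the reactant end of the path. Also, by bond order is meant the Wiberg bond order in the IAO basis.

The bond to watch is C4-C9. In the calculation, at 1% of the stretch of the path in which the bonds change the electronic energy at B3LYP-D3(BJ)/def2-SVP in the gas phase is 8.4 kcal/mol above the minimum at the reactant end of the path, with C4-C9 at 1.65 Å (bond order 0.82).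

How high is the top of the path? The calculation gives a barrier in electronic energy above the minimum at the reactant end of the path at B3LYP-D3(BJ)/def2-SVP in the gas phase that comes to 20.3 kcal/mol. Right beside it stands a barrier in electronic energy above the minimum at the reactant end of the path at ωB97M-V/def2-TZVP//B3LYP-D3(BJ)/def2-SVP in the gas phase that comes to 26.4 kcal/mol.

Where on the path is that top? The transition state lies at 52% of the stretch of the path in which the bonds change. What kind of transition state is that? Judged by how far the bond changes have come, the transition state is late.

How many stages does the bond change take? Along the path the bonds change in one stage. Where does C4-C9 get to the midpoint of its change? C4-C9 reaches half of its change at 45% of the stretch of the path in which the bonds change.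

Now look at C4 and C9 again: at 75% of the stretch of the path in which the bonds change the electronic energy at B3LYP-D3(BJ)/def2-SVP in the gas phase is 17.5 kcal/mol above the minimum at the reactant end of the path, with C4-C9 at 2.54 Å (bond order 0.13). At 75% of that stretch the path is not yet at its end: the energy there lies 6.7 kcal/mol above the minimum at the product end of the path. Overall the step has a reaction energy of 10.8 kcal/mol in electronic energy between the minima at the two ends of the path at B3LYP-D3(BJ)/def2-SVP in the gas phase.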